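`CC(=O)c1ccc([C:4]([CH:2]=[O:8])=[C:3](C)[CH3:6])cc1`

What has to happen to H6-C6 and H6-O8 in `CC(=O)c1ccc([C:4]([CH:2]=[O:8])=[C:3](C)[CH3:6])cc1>>CC(=O)c1ccc(/[C:4](=[CH:2]/[OH:8])[C:3](C)=[CH2:6])cc1`?

The step drawn here, read from left to right, is a [1,5] sigmatropic shift of hydrogen from a methyl group, cis to the carbonyl group, to the oxygen of an enone or enal, giving a dienol.

H6-C6 breaks and H6-O8 forms. H6 begins as one of the three hydrogens on the methyl carbon C6 and ends on O8, the oxygen of the formyl group.

What surrounds these atoms in the reactant? The molecule is neutral, and its carbon-carbon double bond outside the benzene ring is C3-C4. C4 carries the formyl carbon C2 and the benzene ring, and that ring carries an acetyl group para to C4. C3 carries two methyl groups: C6 and an unlabelled one. C2 bears one hydrogen and is double-bonded to O8, which bears no hydrogen in the reactant.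

How are the carbon that gives up H6 and the oxygen that receives it connected? C6 and O8 stand at the two ends of a chain of five atoms, C6, C3, C4, C2 and O8, joined by four bonds. Along this chain, C3-C4 and C2-O8 are the double bonds of the reactant.

What is new in the product? C6-C3 rises to a double bond and C4-C2 rises to a double bond, while C3-C4 drops to a single bond and C2-O8 drops to a single bond. C6 is now a methylene end, and C2 now bears a hydroxyl group made of O8 and the former H6.

The geometries come from B3LYP-D3(BJ)/def2-SVP; the barriers, electronic energies in the gas phase, count from the reactant at its lowest located minimum. At B3LYP-D3(BJ)/def2-SVP this step's barrier is 25.2 kcal/mol, at ωB97M-V/def2-TZVP 28.5 kcal/mol: a move by +3.3 kcal/mol. Of its class 225 steps are computed alike: for them that move has a median of +2.9 kcal/mol, and eight of ten lie between +2.1 kcal/mol and +3.7 kcal/mol: this step lies inside that span. For a next step computed alike, put the ωB97M-V/def2-TZVP barrier at the B3LYP-D3(BJ)/def2-SVP barrier plus the class's median, allowance 0.8 kcal/mol: eight of ten or more of the counted steps lay inside. With no median added, this step's two barriers, 25.2 kcal/mol and 28.5 kcal/mol, are 3.3 kcal/mol apart; the sum with the median, 28.1 kcal/mol, is 0.4 kcal/mol off, within the allowance. The 225 steps counted include this step.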